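`CC(C)C/[C:6](=[CH:2]/[O:5][C:9](C)=O)[C:3](C)=[O:4]>>CC(C)C/[C:6]([CH:2]=[O:5])=[C:3](\C)[O:4][C:9](C)=O`

`C[C:9](=O)[O:5]/[CH:2]=[C:6](/[N+](=O)[O-])[C:3](C)=[O:4]>>C[C:9](=O)[O:4]/[C:3](C)=[C:6](/[N+](=O)[O-])[CH:2]=[O:5]`

Each of the two reactions drawn here, read from left to right, is a 1,5-shift of an acyl group between the two oxygens of an enol ester of a 1,3-dicarbonyl compound.

One group separates the two structures: C6 bears an isobutyl group in the isobutyl member and a nitro group in the nitro member, and every other atom is drawn alike. Each reactant has a carbon-carbon double bond between C2 and C6. C2 carries one hydrogen and O5, and O5 carries the acetyl group whose carbonyl carbon is C9. C6 is also bonded to C3, a ketone carbon with a methyl group and the carbonyl oxygen O4. In both members O4-C9 forms and O5-C9 breaks, and the acetyl group changes oxygen. Along the chain between the two oxygens, C2-O5 rises to a double bond, C6-C2 drops to a single bond, C3-C6 rises to a double bond and O4-C3 drops to a single bond. The varied group stands at the middle of that chain, O5, C2, C6, C3, O4: C6 belongs to neither bond that forms or breaks, and it lies two bonds from each oxygen and three from C9. Each product is again an enol ester, with the acetyl group on O4, the methyl group on C3, and C2 now an aldehyde carbon bearing O5 as its carbonyl oxygen.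

The two barriers have one kind of zero: the reactant at its lowest located minimum; the kind of energy and the medium stay the same throughout: electronic energy, in the gas phase; which barrier is the lower is said only for gaps over 1.0 kcal/mol; both levels are asked on one set of geometries, optimised at B3LYP-D3(BJ)/def2-SVP.

At B3LYP/def2-SVP one finds a barrier of 18.4 kcal/mol for the isobutyl member and of 11.9 kcal/mol for the nitro member; the gap is 6.5 kcal/mol, and the lower barrier is the nitro member's.

The isobutyl member comes to a barrier of 16.6 kcal/mol at B3LYP-D3(BJ)/def2-SVP, the nitro member to one of 10.0 kcal/mol: the nitro member has the lower one, by 6.6 kcal/mol.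

Set against B3LYP/def2-SVP, B3LYP-D3(BJ)/def2-SVP moves the isobutyl member's barrier by -1.8 kcal/mol and the nitro member's by -1.9 kcal/mol; with its sign, as the nitro member's barrier less the isobutyl member's, the gap reads -6.5 kcal/mol and then -6.6 kcal/mol: a move of 0.1 kcal/mol.

For the 311 pairs counted in this class, which 235 reactions make up, a barrier's move has a median size of 0.6 kcal/mol, a gap's move one of 0.2 kcal/mol, and eight of ten gaps move by no more than 1.0 kcal/mol; 179 of the pairs have a gap that is called at B3LYP/def2-SVP: at B3LYP-D3(BJ)/def2-SVP the order is kept in 159 of these, turned round in none and too close to call in 20; the count holds this pair too.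

With a further pair of the class in view, the gap at B3LYP/def2-SVP carries over to B3LYP-D3(BJ)/def2-SVP as it is, within 1.0 kcal/mol in eight cases of ten; a single barrier is another matter: its median move, 0.6 kcal/mol, is at least twice the gap's, 0.2 kcal/mol; these numbers leave aside how near either level comes to the truth.

Here the gap moves by 0.1 kcal/mol and so lies within the 1.0 kcal/mol that eight of ten keep; the nitro member has the lower barrier at B3LYP/def2-SVP and at B3LYP-D3(BJ)/def2-SVP alike: the order holds.

How often such an estimate holds was counted on some computed cases of the class; for further cases it may hold less often.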